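`C[C:5]1=[C:4](c2cccc(F)c2)[C@@H:6]2CC[C@H:7]1[C:8]2=[O:2]>>C[C:5]1=[CH:7]CC[CH:6]=[C:4]1c1cccc(F)c1.[C-:8]#[O+:2]`

`C[C:5]1=[C:4](OC(F)(F)F)[C@H:6]2CC[C@@H:7]1[C:8]2=[O:2]>>C[C:5]1=[CH:7]CC[CH:6]=[C:4]1OC(F)(F)F.[C-:8]#[O+:2]`

Read from left to right, both reactions drawn here are of one class: each is a cheletropic loss of carbon monoxide from a cyclic ketone to a diene.

The single change between the two structures is the group on C4: a 3-fluorophenyl ring in the 3-fluorophenyl member, and a trifluoromethoxy group, joined to C4 through its oxygen, in the trifluoromethoxy member. Each reactant is a bridged bicyclic ketone. The carbonyl carbon C8, double-bonded to O2, spans the bridgehead carbons C6 and C7. Two other links join those bridgeheads: a pair of methylene carbons, and the C4-C5 double bond, with a methyl group on C5. Same bond story for both members: C6-C8 and C7-C8 break, and no bond forms between atoms that were apart. In the same step C4-C5 drops to a single bond, C6-C4 rises to a double bond, C5-C7 rises to a double bond and C8-O2 rises to a triple bond. Note the position of the varied group: C4 is no end of a breaking bond, but it is directly bonded to C6, which is an end of C6-C8. C8 and O2 leave as carbon monoxide. The other product is a cyclohexadiene: the six-membered ring of the reactant stays, now with two conjugated double bonds, and the methyl group and the varied group sit on neighbouring ring carbons.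

A gap is called only where it is larger than 1.0 kcal/mol; the numbers compared are electronic energies in the gas phase; a barrier means, for both members, the height above the reactant at its lowest located minimum; each structure is the one optimised at B3LYP-D3(BJ)/def2-SVP, whatever the level of its energy.

At M06-2X/def2-TZVP one finds a barrier of 37.0 kcal/mol for the 3-fluorophenyl member and of 34.8 kcal/mol for the trifluoromethoxy member, a gap of 2.2 kcal/mol with the trifluoromethoxy member as the lower.

For the 3-fluorophenyl member the barrier at ωB97M-V/def2-TZVP is 39.3 kcal/mol, for the trifluoromethoxy member it is 37.3 kcal/mol; the trifluoromethoxy member's is the lower by 2.0 kcal/mol.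

From M06-2X/def2-TZVP to ωB97M-V/def2-TZVP the 3-fluorophenyl member's barrier moves by +2.3 kcal/mol and the trifluoromethoxy member's by +2.5 kcal/mol; the gap between the two, counted as the trifluoromethoxy member's barrier less the 3-fluorophenyl member's, changes from -2.2 kcal/mol to -2.0 kcal/mol, by 0.2 kcal/mol.

Among 320 counted pairs that 264 reactions of the class form, by size, the median move is 2.4 kcal/mol for a barrier and 0.2 kcal/mol for a gap, and eight gaps of ten move by 0.4 kcal/mol or less; counted over the 144 pairs whose gap is called at M06-2X/def2-TZVP: the same order at ωB97M-V/def2-TZVP in 123, the other order in none, too close to call in 21; the count holds this pair too.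

When a further pair of the class is taken up, carry the gap over from M06-2X/def2-TZVP to ωB97M-V/def2-TZVP unchanged and allow 0.4 kcal/mol, which covers eight cases of ten; a single barrier is another matter: its median move, 2.4 kcal/mol, is at least twice the gap's, 0.2 kcal/mol; these numbers leave aside how near either level comes to the truth.

For this pair the gap's move is 0.2 kcal/mol: within the 0.4 kcal/mol of eight in ten; and the order stands: the lower barrier is the trifluoromethoxy member's at M06-2X/def2-TZVP and at ωB97M-V/def2-TZVP.

How often such an estimate holds was counted on some computed cases of the class; for further cases it may hold less often.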